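`N#Cc1cccc([C:1]#[N+:2][CH2-:3])c1.FC(F)(F)[C:9]#[N:5]`

One group separates the two reactions: the cyano carbon C9 carries a trifluoromethyl group in `N#CC(F)(F)F` and a propyl group in `CCCC#N`. Everything else stays as it was: both partners meet `[CH2-][N+]#Cc1cccc(C#N)c1`, and the trifluoromethyl reaction is drawn as `N#Cc1cccc([C:1]#[N+:2][CH2-:3])c1.FC(F)(F)[C:9]#[N:5]>>N#Cc1cccc([C:1]2=[N:2][CH2:3][N:5]=[C:9]2C(F)(F)F)c1`. The propyl reaction gives `CCC[C:9]1=[N:5][CH2:3][N:2]=[C:1]1c1cccc(C#N)c1`. Two bonds form in each, C1-C9 and C3-N5. Each product holds a ring of five atoms. The changed group sits directly on C9, an atom that gains a bond; N5, bonded to C9, is the other atom of the cyano group that gains a bond.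

A careful reader needs three things settled. How high is the barrier with each group? Does the change show at C1-C9, at C3-N5, or at both? And where does each reaction end?

The setting, unless another is named: electronic energy, ωB97M-V/def2-TZVP//B3LYP-D3(BJ)/def2-SVP, the gas phase, with a barrier measured from the separated molecules. In the calculation, from the trifluoromethyl member to the propyl member the barrier in electronic energy above the separated molecules at ωB97M-V/def2-TZVP//B3LYP-D3(BJ)/def2-SVP in the gas phase goes up by 9.8 kcal/mol, from -1.2 kcal/mol to 8.6 kcal/mol. A sceptic asks whether that result belongs to one method alone. The barrier in electronic energy above the separated molecules at B3LYP-D3(BJ)/def2-SVP in the gas phase for the trifluoromethyl member, -5.0 kcal/mol, is lower than that for the propyl member, 5.8 kcal/mol.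

An energy leaves the atoms unseen, and the transition states come next. The group sits on C9. The bond to ask about now is C1-C9. How long is it at each saddle point? C1-C9 at the transition state of the propyl member, 2.29 Å, is longer than that bond at the transition state of the trifluoromethyl member, 2.25 Å. A length is one measure, and bond order is another. By bond order is meant the Wiberg bond order in the IAO basis, at B3LYP-D3(BJ)/def2-SVP. What share of its change has C1-C9 made? The share of its change in bond order that C1-C9 has made at the transition state of the trifluoromethyl member, 22%, and that at the transition state of the propyl member, 26%, are about the same.

Then comes C3-N5, the bond that joins the methylene carbon to the nitrogen of the cyano group. How long is it? C3-N5 at the transition state of the propyl member, 2.30 Å, is shorter than that bond at the transition state of the trifluoromethyl member, 2.54 Å. And its share of the change in bond order? The share of its change in bond order that C3-N5 has made at the transition state of the propyl member, 22%, is larger than that at the transition state of the trifluoromethyl member, 14%.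

How do the two bonds stand against each other within the propyl member? C1-C9 and C3-N5 are about equally far along at the transition state of the propyl member. Where on the path do the saddle points lie? The transition state is early in both members.

The end of the step remains to be checked. The reaction energy in electronic energy between the separate, relaxed molecules of the two sides at ωB97M-V/def2-TZVP//B3LYP-D3(BJ)/def2-SVP in the gas phase for the propyl member, -62.5 kcal/mol, is higher than that for the trifluoromethyl member, -73.0 kcal/mol.

Which distance at the transition state goes with the barrier in this pair?

In this pair the lower barrier in electronic energy above the separated molecules at ωB97M-V/def2-TZVP//B3LYP-D3(BJ)/def2-SVP in the gas phase goes with the longer C3-N5 distance at the transition state.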